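`CC(=O)[C:9]#[N+:6][N-:4]C.CN(C)C(=O)[C:2]#[CH:7]`

The ring to watch has five atoms: C9, N6, N4, C7 and C2. Take nothing about it on trust, and begin with what is drawn: `CC(=O)[C:9]#[N+:6][N-:4]C.CN(C)C(=O)[C:2]#[CH:7]>>CC(=O)[c:9]1[n:6][n:4](C)[cH:7][c:2]1C(=O)N(C)C`. The step drawn here, read from left to right, is a 1,3-dipolar cycloaddition of a nitrile imine to an alkyne.

Read the left side atom by atom. C9 carries the acetyl group and is joined to N6 by a triple bond. N6 bears the formal positive charge and is joined to N4. N4 bears the formal negative charge and the methyl group. In the second molecule, C2 carries the dimethylamide group and is joined by a triple bond to C7, the carbon at the open end with its one hydrogen.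

Now the right side. Two bonds form, C9-C2 and N4-C7, and each joins one molecule to the other. N6 takes part in neither new bond. The drawing shows a product ring through C9, N6, N4, C7 and C2, with the acetyl group still on C9, the dimethylamide group still on C2, the methyl group still on N4 and the hydrogen still on C7. The drawing settles the connections and nothing else. It gives no height for the climb and no place for its top. A sceptic wants both, and wants the terms of every number stated beforehand.

Unless something else is named, an energy here is an electronic energy at B3LYP-D3(BJ)/def2-SVP in the gas phase and a barrier is counted from the complex of the two partners. Likewise, by bond order is meant the Wiberg bond order in the IAO basis, by charge the IAO charge.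

Where on the path does the transition state lie? The transition state lies at 22% of the stretch of the path in which the bonds change. How far apart stand C9 and C2, and N4 and C7, at that place? The point at 22% of the stretch of the path in which the bonds change has an electronic energy at B3LYP-D3(BJ)/def2-SVP in the gas phase of 12.2 kcal/mol above the complex of the two partners, with 2.33 Å for C9-C2 (bond order 0.20), 2.36 Å for N4-C7 (0.21).

How high is the barrier, then? The calculation finds a barrier that comes to 12.2 kcal/mol in electronic energy above the complex of the two partners at B3LYP-D3(BJ)/def2-SVP in the gas phase. What does a second method make of it? It gives a barrier that comes to 12.4 kcal/mol in electronic energy above the complex of the two partners at ωB97M-V/def2-TZVP//B3LYP-D3(BJ)/def2-SVP in the gas phase.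

How far have the two forming bonds actually come at the transition state? Early or late is judged here by the bond orders: on average the two forming bonds have come 16% of their way at the transition state (early under 40%, late over 60%), which makes it early; the place on the way, in per cent of the stretch, is a second measure. The path runs in one stage.

Do C9-C2 and N4-C7 deserve the name of bonds at the next point worth checking? The point at 74% of the stretch of the path in which the bonds change has an electronic energy at B3LYP-D3(BJ)/def2-SVP in the gas phase of 41.9 kcal/mol below the complex of the two partners, with 1.62 Å for C9-C2 (bond order 1.00), 1.79 Å for N4-C7 (0.90).

The path goes on beyond the point at 74% of that stretch: the energy there is still 60.5 kcal/mol above the minimum at the product end of the path. The whole step has a reaction energy that comes to -102.4 kcal/mol in electronic energy between the minima at the two ends of the path at B3LYP-D3(BJ)/def2-SVP in the gas phase.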